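`[Rh+:3]<-1<-2<-3<-4([O:1]C(C)=[O:5])(<-[c]5([c-]4([c]1(C)[c]3(C)[c]52C)C)C)[N:6](OC)C(=O)c1cc(c(NS(=O)(=O)c2c(scc2)C(O)=O)c[cH:4]1)O`

A: The organic partner is a benzamide held on Rh3 through its amide nitrogen N6, which also carries a methoxy group. Its aromatic ring bears a hydroxy group and, opposite the amide carbon, a sulfonamide nitrogen leading to a thiophene with a carboxylic acid. Here is the step: `[Rh+:3]<-1<-2<-3<-4([O:1]C(C)=[O:5])(<-[c]5([c-]4([c]1(C)[c]3(C)[c]52C)C)C)[N:6](OC)C(=O)c1cc(c(NS(=O)(=O)c2c(scc2)C(O)=O)c[cH:4]1)O>>[Rh+:3]1<-2<-3<-4<-5(<-[O:1]=C(C)[OH:5])(<-[c]6([c]2(C)[c]3(C)[c-]4([c]56C)C)C)[c:4]2cc(c(O)cc2C([N:6]1OC)=O)NS(=O)(=O)c1ccsc1C(O)=O`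

B: The source of both geometries and energies is the neural network potential OrbMol v2.

A: What sits on the metal?

B: At the start Rh3 bears pentamethylcyclopentadienyl and acetate.

A: And what is the overall charge?

B: The charges drawn on the metal and on its ring cancel, and the complex is neutral.

A: Which atoms take part?

B: By the drawing, Rh3-C4 and H4-O5 form, and C4-H4 breaks. C4 is the ring carbon beside the one carrying the amide carbonyl, O1 is the acetate oxygen on the metal, and O5 is its partner oxygen.

A: What kind of step is that?

B: What happens here is a metalation of an aromatic carbon by rhodium, with the proton passed to a bound carboxylate.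

A: Where is C4 before anything happens?

B: The drawing leaves it out, but at the start C4 is in contact with Rh3. At the outset Rh3-C4 is 2.46 Å, at the top 2.18 Å, at the finish 2.03 Å.

A: And how does H4 travel between its two partners?

B: At the outset C4-H4 is 1.09 Å, at the top 1.35 Å. At the top H4-O5 is 1.32 Å, at the finish 0.99 Å. The angle C4-H4-O5 is 165° at the top.

A: What do the other bonds on the metal do?

B: Rh3-N6 passes from 2.05 Å through 2.03 Å at the top to 2.04 Å. Rh3-O1 is 2.09 Å at the outset, 2.13 Å at the top and 2.21 Å at the finish.

A: And the angles around the metal?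

B: The angle N6-Rh3-C4 is 77° at the top and 78° at the finish. At the top the angle O1-Rh3-C4 comes to 102°.

A: How were the energies obtained?

B: OrbMol v2 was fitted to ωB97M-V/def2-TZVPD, and a small network trained at that level on like steps corrected the electronic energies.

A: Is anything left outside them?

B: Zero-point energy is left out of the electronic energies, and a hydrogen moves in this step.

A: What scale do we read, and what does the step cost?

B: The zero is the first minimum, in gas-phase electronic energy. The step takes a climb of 12.2 kcal/mol to the saddle point. A single starting conformer stands behind the barrier.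

A: What comes ahead of this step?

B: Opening the carboxylate chelate comes before this step and is not in the barrier.

A: And how do the two ends compare?

B: The end minus the start comes to -0.4 kcal/mol, and the two count as level.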